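`CC[B:9](CC)[CH2:4]/[CH:2]=[CH:1]/CC#N`

Notes to self, on an allylboron step. Boron B9 carries two ethyl groups and sits on C4, a methylene end. C4 is joined to C2, C2 is double-bonded to C1, and C1 carries a methylene arm that ends in the cyano group. Drawn out: `CC[B:9](CC)[CH2:4]/[CH:2]=[CH:1]/CC#N>>CC[B:9](CC)[C@H:1](CC#N)[CH:2]=[CH2:4]`. As drawn, from left to right, this step is a 1,3-borotropic shift of an allylboron compound.

Reading across the arrow: B9-C1 forms and B9-C4 breaks. C4-C2 rises to a double bond and C2-C1 drops to a single bond. The two ethyl groups stay on boron and the cyano arm stays on C1. On the product side, C1 is a stereocentre holding boron, the arm, a hydrogen and the new vinyl group.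

"The barrier" of one saddle point can be quoted as several numbers, all correct, and I want them kept apart. How high does the saddle point stand? From which structure does the count start? What happens to the number when the level of theory changes on the same geometries?

Convention first. The setting, unless another is named: electronic energy, ωB97M-V/def2-TZVP//B3LYP-D3(BJ)/def2-SVP, the gas phase; a barrier is measured from the reactant at its lowest located minimum. On that footing, the step costs a barrier of 12.5 kcal/mol in electronic energy above the reactant at its lowest located minimum at ωB97M-V/def2-TZVP//B3LYP-D3(BJ)/def2-SVP in the gas phase.

Now the starting point. Two zeros are in play for this one saddle point: the reactant at its lowest located minimum, and the minimum at the reactant end of the path. Counting from that second zero, the calculation has a barrier of 10.5 kcal/mol in electronic energy above the minimum at the reactant end of the path at ωB97M-V/def2-TZVP//B3LYP-D3(BJ)/def2-SVP in the gas phase.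

Next, the level of theory, with the geometries held fixed. Level after level on the same structures (the saddle point and the minima on both sides, from B3LYP-D3(BJ)/def2-SVP), the barrier in electronic energy above the reactant at its lowest located minimum in the gas phase reads 14.7 kcal/mol at B3LYP-D3(BJ)/def2-SVP, 17.0 kcal/mol at B3LYP/6-31G(d), 10.6 kcal/mol at PBE0-D3(BJ)/def2-TZVP, 11.8 kcal/mol at ωB97X-D/def2-SVP and 12.5 kcal/mol at ωB97M-V/def2-TZVP.

Each of these can also be set against the level that made the geometries. Taking the functional without its dispersion term and a different basis set, in electronic energy in the gas phase, the change from B3LYP-D3(BJ)/def2-SVP to B3LYP/6-31G(d)//B3LYP-D3(BJ)/def2-SVP raises the barrier, counted from the reactant at its lowest located minimum, by 2.3 kcal/mol. Next on my list, in electronic energy in the gas phase, the change from B3LYP-D3(BJ)/def2-SVP to PBE0-D3(BJ)/def2-TZVP//B3LYP-D3(BJ)/def2-SVP lowers the barrier, counted from the reactant at its lowest located minimum, by 4.1 kcal/mol. The remaining comparison on the same footing: in electronic energy in the gas phase, the change from B3LYP-D3(BJ)/def2-SVP to ωB97X-D/def2-SVP//B3LYP-D3(BJ)/def2-SVP lowers the barrier, counted from the reactant at its lowest located minimum, by 2.9 kcal/mol.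

Last question: where does the step lead, in energy terms?

The path ends with a reaction energy in electronic energy between the minima at the two ends of the path at B3LYP-D3(BJ)/def2-SVP in the gas phase that comes to 1.5 kcal/mol.

The step has a reaction energy in electronic energy between the minima at the two ends of the path at ωB97M-V/def2-TZVP//B3LYP-D3(BJ)/def2-SVP in the gas phase that comes to 1.1 kcal/mol.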